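Start with the bonds that have to be made and broken, and read them off the labels in `C[C@@:9]1(c2cccc(C#N)c2)[CH2:7][C:3](=O)[O:4]1>>C[C:9](c1cccc(C#N)c1)=[O:4].O=[C:3]=[CH2:7]`. C7-C9 breaks. O4-C3 breaks. Does a new bond form between two atoms that were apart on the left? None does. C7-C3 and C9-O4 are single bonds in the reactant, and each of them rises to a double bond on the right.

Now look at the molecules one at a time. The reactant is `C[C@@:9]1(c2cccc(C#N)c2)[CH2:7][C:3](=O)[O:4]1`, and you can see that it holds a saturated ring of four members beside its benzene ring. Walk round the small ring and you pass C9, then C7, then C3, then O4, and so back to C9. On the right stand two molecules: the ketone `CC(=O)c1cccc(C#N)c1` and the ketene `C=C=O`. As drawn, from left to right, this step is a [2+2] cycloreversion of a beta-lactone to a ketene and a carbonyl compound.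

Where does each reacting atom end up? Cut C7-C9 and O4-C3 and the small ring falls into two pieces of two ring atoms each. C9 and O4 stay joined and make up the carbonyl group of the ketone. C3 and C7 stay joined and make up the carbon-carbon double bond of the ketene.

What does this step carry at those four atoms? Begin with C9, the atom with the most to look at. It bears a methyl group and a benzene ring, it has no hydrogen, and with C7 and O4 as its other two partners it is a stereocentre as drawn. In the ketone, C9 keeps the methyl group and the benzene ring and is a stereocentre no longer. The cyano group sits on no reacting atom: it stands on the benzene ring, meta to the ring carbon joined to C9. Next comes C7, a plain methylene between C9 and C3, with nothing on it but its two hydrogens. C3 bears a carbonyl oxygen outside the small ring, and with O4 it forms the ester group of the reactant. That carbonyl oxygen stays on C3 and ends up as the oxygen of the ketene. O4 has no partners beyond C3 and C9.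

How far a bond has come means the share that it has made of its change in Wiberg bond order between the path's two ends; energies are electronic, at B3LYP-D3(BJ)/def2-SVP, in the gas phase, counted from the minimum at the reactant end of the path. The step has a barrier of 47.8 kcal/mol and a reaction energy of +20.4 kcal/mol. The saddle point has C7-C9 at 2.41 Å (bond order 0.29) and O4-C3 at 1.62 Å (bond order 0.59). The 143 steps of its class, computed alike, have a median of 62% for how far the two breaking bonds have come at the saddle point, and eight of ten lie between 55% and 68%; here it is 57% on the mean: this step lies inside that span. Up to a reaction energy of +25.4 kcal/mol, their median, these steps make up the less uphill half, with saddle points at a median of 57%; the other half at 65%: in this class the bonds have come less far at the saddle points of the less uphill steps; this step is of the less uphill half. Beside two other classes computed alike, from the most downhill on, each with its median reaction energy and the median of how far the bonds have come at its saddle points: a 1,3-dipolar cycloaddition of an azomethine ylide to an alkene, 258 steps: -43.0 kcal/mol, 27%; a ring closure of an alpha-diazoimine to a 1,2,3-triazole, 54 steps: -22.4 kcal/mol, 20%; this step's class, 143 steps: +25.4 kcal/mol, 62%.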